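We have two bonds to think about in `C(C[C@@H](C(O)=O)NC(c1nc(C#CC[CH2:8][c:6]2[nH]c3nc(N)[nH]c(c3c2)=O)ccc1)=O)C(O)=O.C1(c2ccccc2C([N:9]1[O:5])=O)=O>>O=c1[nH]c(nc2c1c[c:6]([nH]2)[CH:8]CC#Cc1cccc(C(=O)N[C@@H](CCC(=O)O)C(=O)O)n1)N.[OH:5][N:9]1C(c2ccccc2C1=O)=O`: H8-O5 forms and C8-H8 breaks. As drawn, the step is a hydrogen atom transfer to the phthalimide N-oxyl radical. Let us take the substrate slowly and read what surrounds these atoms. We see a five-membered ring fused to a six-membered ring, and the five-membered ring bears the side chain. The ring carbon holding that chain is C6, and the first chain carbon is C8. As drawn, C8 carries two hydrogens, H8 among them. On its other side C8 is bonded to a methylene group, and this methylene group bears the alkyne. Beyond the alkyne we find a pyridine ring with an amide side chain that ends in two carboxylic acid groups.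

Now we turn to the partner on the right of the board. In the phthalimide oxyl, O5 is bonded to N9, and N9 stands between two carbonyl groups.

Our questions are these. How far is H8 from C8 at the saddle point, and how far from O5? And what happens to C6-C8 and N9-O5, the two bonds right beside the reacting atoms?

In the reactants we have C8-H8 at 1.09 Å at the reactant end. The transition state shows 1.33 Å for H8-O5 and 1.26 Å for C8-H8. In the products we read an H8-O5 distance of 0.98 Å in the path's last minimum. Turning to the neighbours, the computation shows C6-C8 with C6-C8 of length 1.50 Å at the reactant end of the path, a C6-C8 distance of 1.44 Å at the saddle point and a C6-C8 distance of 1.38 Å at the path's end. On the other partner, N9-O5 comes out with an N9-O5 length of 1.25 Å at the path's reactant end, an N9-O5 distance of 1.32 Å in the transition state and an N9-O5 distance of 1.36 Å at the path's product end.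

Next we ask how high the barrier is. For the energies, the scale is gas-phase electronic energy, from the two partners' complex. Behind coordinates and energies stands OrbMol v2, a neural network potential. The potential stands in for ωB97M-V with def2-TZVPD. A small network taught on like steps at the potential's target DFT level adjusted the electronic energies and left the geometries unchanged. The step comes out with a 21.0 kcal/mol barrier. And where does the step finish? For the two sides we have a 5.2 kcal/mol reaction energy between the minima at either end, where the products lie together as one complex. The barrier is counted from a single arrangement and conformer of the partners, and a lower one may exist. Zero-point energy is left out of the electronic energies, and a hydrogen moves in this step. Not drawn is a hydrogen bond at all three points, from a hydroxyl hydrogen that stays on its atom to a carbonyl oxygen (two bonds from N9).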